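`N#Cc1ccc([N:1]=[N+:2]=[N-:3])cc1.C[C:6]1=[CH:4]C1`

Let us draw the ring on the board: N1, N2, N3, C6 and C4, five reacting atoms that close up at the transition state. The three nitrogens come from the azide `N#Cc1ccc([N:1]=[N+:2]=[N-:3])cc1`, where N1 carries the aryl group with its cyano group at the opposite position, N2 bears the formal positive charge and N3 the negative one. The two carbons come from the cyclopropene `C[C:6]1=[CH:4]C1`, where C6 carries the methyl group and C4 a hydrogen. The product is `C[C@@:6]12C[C@@H:4]1[N:1](c1ccc(C#N)cc1)[N:2]=[N:3]2`, in which the three-membered carbon ring is still there and shares the C4-C6 edge with the new ring.

Now we read off the bookkeeping. N1-C4 forms and N3-C6 forms. C4-C6 drops to a single bond, and so does N1-N2. The formal charges on N2 and N3 are gone in the product as drawn.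

We write our questions beside the drawing. Where on the way does the transition state lie? Do the bonds change in one go or in separate episodes? How high is the climb? And where do the two new bonds stand once the summit is behind us?

Two conventions go up on the board for what comes next. For the bonds, charges are IAO charges and bond orders are Wiberg bond orders in the IAO basis. For the energies, the level is B3LYP-D3(BJ)/def2-SVP in the gas phase and the energies are given in electronic energy, unless something else is named; a barrier is counted from the complex of the two partners.

We start with the location of the summit: the transition state lies at 31% of the stretch of the path in which the bonds change. On that measure, judged by how far the bond changes have come, the transition state is early. As for the way the changes are spread over the route, along the path the bonds change in one stage.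

The height comes next. For the geometry's own level the computed climb is a 15.0 kcal/mol barrier in electronic energy above the complex of the two partners at B3LYP-D3(BJ)/def2-SVP in the gas phase. Beside it we note the single-point value on the same geometry, a 19.3 kcal/mol barrier in electronic energy above the complex of the two partners at ωB97M-V/def2-TZVP//B3LYP-D3(BJ)/def2-SVP in the gas phase.

Now we walk past the summit and look at the two contacts between nitrogen and carbon, their lengths and their bond orders. In the calculation, at 48% of the stretch of the path in which the bonds change the electronic energy at B3LYP-D3(BJ)/def2-SVP in the gas phase is 11.5 kcal/mol above the complex of the two partners, with N1-C4 at 2.13 Å (bond order 0.42), N3-C6 at 1.99 Å (0.50).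

That raises the matter of the midpoint of each new bond. For the bond at the hydrogen-bearing carbon, N1-C4 is half changed at 55% of the stretch of the path in which the bonds change. For the bond at the methyl-bearing carbon, N3-C6 is half changed at 49% of that stretch.

What remains is the product end of the route. There we look at the same two distances once more, and at the energy relative to our zero: at 98% of the stretch of the path in which the bonds change the electronic energy at B3LYP-D3(BJ)/def2-SVP in the gas phase is 31.7 kcal/mol below the complex of the two partners, with N1-C4 at 1.58 Å (bond order 0.92), N3-C6 at 1.48 Å (0.98).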